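`C=C[C:1](C)=[C:9]=O.C[C:5]1=[CH:6]C1`

Four bonds change between the labelled atoms, C1-C5, C9-C6, C1-C9 and C6-C5, in this reaction: `C=C[C:1](C)=[C:9]=O.C[C:5]1=[CH:6]C1>>C=C[C@@:1]1(C)[C:9](=O)[C@@H:6]2C[C@:5]12C`. The step drawn here, read from left to right, is a [2+2] cycloaddition of a ketene with an alkene to a cyclobutanone.

The ketene is `C=C[C:1](C)=[C:9]=O`. C9 is its central carbon: it bears the oxygen through one double bond and is joined to C1 through a second double bond. C1 is the substituted end of the ketene, and it carries a methyl group and a vinyl group. C9 has no substituent beyond the oxygen and C1. The alkene is `C[C:5]1=[CH:6]C1`, a cyclopropene. Its double bond runs between C5 and C6 inside a three-membered ring, and the third ring atom is an unlabelled methylene carbon joined to both. C5 bears a methyl group and C6 bears a hydrogen.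

The drawing pairs the ends in one way. C1-C5 forms between the substituted end of the ketene and the ring carbon with the methyl group. C9-C6 forms between the central ketene carbon and the ring carbon with the hydrogen. C1-C9 drops to a single bond, and C6-C5 drops to a single bond. The carbon-oxygen double bond at C9 and the double bond of the vinyl group stand unchanged in the drawn product.

That product, `C=C[C@@:1]1(C)[C:9](=O)[C@@H:6]2C[C@@:5]21C`, has a new four-membered ring of C1, C9, C6 and C5, with C9 as its carbonyl carbon. This ring is fused to the three-membered ring through C6-C5. C1 now bears four carbon neighbours, as does C5, and C6 keeps its hydrogen. The drawing assigns a configuration at C1, C5 and C6.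

Counted from the separated molecules: electronic energies, gas phase, geometries from B3LYP-D3(BJ)/def2-SVP throughout. The barrier of this step: 14.1 kcal/mol at M06-2X/def2-TZVP; 14.1 kcal/mol at ωB97M-V/def2-TZVP; the move, 0.0 kcal/mol. The class's own record, 87 steps computed alike: a median move of +0.1 kcal/mol, eight of ten from -0.5 kcal/mol to +0.5 kcal/mol: this step lies inside that span. The class's median move, +0.1 kcal/mol, is small: what counts on a next step of this class computed alike is the allowance: the barrier at M06-2X/def2-TZVP with the median added came within 0.6 kcal/mol of the barrier at ωB97M-V/def2-TZVP in eight of ten or more of these steps. On this step itself 14.1 kcal/mol with the median added gives 14.2 kcal/mol, 0.1 kcal/mol from the 14.1 kcal/mol at ωB97M-V/def2-TZVP: within that allowance; with nothing added the two barriers lie 0.0 kcal/mol apart; this step is one of the 87 steps counted.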